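I start with the drawings. The bromo member is `Br[C:5]#[N+:8][O-:4].CS[C:6]1=[CH:9]C(=O)CCC1>>CS[C@:6]12CCCC(=O)[C@H:9]1[O:4][N:8]=[C:5]2Br`. The hydrogen member is `[CH:5]#[N+:8][O-:4].CS[C:6]1=[CH:9]C(=O)CCC1>>CS[C@:6]12CCCC(=O)[C@H:9]1[O:4][N:8]=[CH:5]2`. The six-membered ring partner is the same in both. It has a ketone, and it has a methylthio group on C6. C6 and C9 are the two carbons of its ring double bond, and C9 stands next to the ketone carbon. The other molecule is a chain of three atoms: C5, then N8, then O4.

Which bonds must form? Two: C5-C6 and O4-C9. C6-C9 drops to a single bond, and C5-N8 drops from a triple to a double bond. The product holds a new five-membered ring. The varied group and the methylthio group end up on neighbouring atoms of that ring.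

One thing differs. C5 carries bromine in one member and hydrogen in the other. That group sits directly on an atom that gains a bond. The ketone and the methylthio group stay as they are.

So I have my questions. How high is each barrier? How far has each new bond come at the transition state? Where does the step end?

I need energies now. Energies are given in electronic energy at ωB97M-V/def2-TZVP//B3LYP-D3(BJ)/def2-SVP in the gas phase and a barrier is counted from the separated molecules, unless something else is named. I take the barrier straight away. Going from the hydrogen member to the bromo member lowers the barrier in electronic energy above the separated molecules at ωB97M-V/def2-TZVP//B3LYP-D3(BJ)/def2-SVP in the gas phase by 7.3 kcal/mol, from 23.0 kcal/mol to 15.7 kcal/mol.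

Now I look inside the two transition states, one bond at a time. Charges are IAO charges and bond orders are Wiberg bond orders in the IAO basis, at B3LYP-D3(BJ)/def2-SVP. The varied group stands on C5. I take C5-C6 now. How far has it come in each member? The share of its change in bond order that C5-C6 has made at the transition state of the bromo member, 32%, is smaller than that at the transition state of the hydrogen member, 40%.

Then I go to the other end of the chain, to O4-C9, and to the charges on the atoms that gain a bond. The two members are about the same in the share of its change in bond order that O4-C9 has made, the charge on C5, the charge on O4, the charge on C6 and the charge on C9, all at the transition state. I note that and move on.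

Within the hydrogen member, which new bond has come further? C5-C6 is further along than O4-C9 at the transition state of the hydrogen member.

Where do the two transition states stand on the path? The transition state is early in both members.

Now the end of the step, the new ring in each member. The reaction energy in electronic energy between the separate, relaxed molecules of the two sides at ωB97M-V/def2-TZVP//B3LYP-D3(BJ)/def2-SVP in the gas phase for the hydrogen member, -36.3 kcal/mol, is higher than that for the bromo member, -46.8 kcal/mol.

I take one more look at the two barriers, with the method behind the geometries. The barrier in electronic energy above the separated molecules at B3LYP-D3(BJ)/def2-SVP in the gas phase for the hydrogen member, 18.3 kcal/mol, is higher than that for the bromo member, 10.0 kcal/mol.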